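`[BH3-:2][NH3+:5].Fc1ccccc1[C:4](C1CC1)=[O:3]`

The question is what happens to the barrier and the transition state of the double hydrogen transfer from `[BH3-][NH3+]` to a cyclopropyl ketone when the group on C4 is changed from 2-fluorophenyl to 1,3-dioxolan-2-yl. As drawn in `[BH3-:2][NH3+:5].Fc1ccccc1[C:4](C1CC1)=[O:3]>>[BH2:2][NH2:5].Fc1ccccc1[C@H:4](C1CC1)[OH:3]`, C4 is the carbonyl carbon, doubly bonded to O3, and it carries a cyclopropyl ring and the 2-fluorophenyl group. In `[O:3]=[C:4](C1CC1)C1OCCO1` the same C4 carries the cyclopropyl ring and a 1,3-dioxolan-2-yl group. That group is a five-membered ring, attached through the carbon that stands between its two oxygens. The change therefore sits directly on a reacting atom. In both members H2-C4 and H5-O3 form, and B2-H2 and H5-N5 break.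

The forecaster reasoned that the two oxygens next to C4 would draw electron density from it through the sigma framework and would offer the carbonyl no conjugative donation. It reasoned that the 2-fluorophenyl group would stabilise the ketone by conjugation and would lose that conjugation on the way to a tetrahedral C4. The forecaster judged that this loss would outweigh the inductive help of the fluorine. The forecaster expected the 1,3-dioxolan-2-yl member to have the lower barrier, and it guessed the size of the gap as well.

Energies are given in electronic energy at ωB97M-V/def2-TZVP//B3LYP-D3(BJ)/def2-SVP in the gas phase, unless something else is named, and a barrier is counted from the separated molecules. On the order of the two members, the blind forecast that the 1,3-dioxolan-2-yl member would have the lower barrier holds: the barrier in electronic energy above the separated molecules at ωB97M-V/def2-TZVP//B3LYP-D3(BJ)/def2-SVP in the gas phase for the 1,3-dioxolan-2-yl member, 3.2 kcal/mol, is lower than that for the 2-fluorophenyl member, 6.8 kcal/mol. The blind forecast of 2.5 kcal/mol for the gap by which the 1,3-dioxolan-2-yl member would lie below the other, both barriers taken in electronic energy above the separated molecules at ωB97M-V/def2-TZVP//B3LYP-D3(BJ)/def2-SVP in the gas phase, came out 1.1 kcal/mol too small, which counts as a hit. In the calculation, the barrier in electronic energy above the separated molecules at ωB97M-V/def2-TZVP//B3LYP-D3(BJ)/def2-SVP in the gas phase of the 2-fluorophenyl member lies 3.6 kcal/mol above that of the 1,3-dioxolan-2-yl member.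

By bond order is meant the Wiberg bond order in the IAO basis, at B3LYP-D3(BJ)/def2-SVP. The changed group stands on C4. The bonds to ask about next are H2-C4 and B2-H2, which carry H2 from boron to carbon. At the transition state of the 1,3-dioxolan-2-yl member, B2-H2 and H2-C4 are about equally far along, and B2-H2 and H2-C4 are about equally far along at the transition state of the 2-fluorophenyl member. The other hydrogen, H5, travels from N5 to O3. H5-O3 and H5-N5 are about equally far along at the transition state of the 1,3-dioxolan-2-yl member, and at the transition state of the 2-fluorophenyl member, H5-O3 and H5-N5 are about equally far along. Setting the two hydrogens side by side, at the transition state of the 2-fluorophenyl member, H5-O3 is less advanced than B2-H2, and at the transition state of the 2-fluorophenyl member, B2-H2 is further along than H5-N5. Bond by bond across the pair, the two members are about the same in the H5-O3 distance, the H2-C4 distance, the H5-N5 distance, the B2-H2 distance, the mean share of their change in bond order that the four forming and breaking bonds have made and the synchronicity, all at the transition state.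

The step ends with `BN` and the alcohols `O[C@H](c1ccccc1F)C1CC1` and `O[C@H](C1CC1)C1OCCO1`. For these end points, the reaction energy in electronic energy between the separate, relaxed molecules of the two sides at ωB97M-V/def2-TZVP//B3LYP-D3(BJ)/def2-SVP in the gas phase for the 2-fluorophenyl member, -18.6 kcal/mol, is higher than that for the 1,3-dioxolan-2-yl member, -22.8 kcal/mol. Finally, the barrier in electronic energy above the separated molecules at B3LYP-D3(BJ)/def2-SVP in the gas phase for the 2-fluorophenyl member, 1.6 kcal/mol, is higher than that for the 1,3-dioxolan-2-yl member, -3.6 kcal/mol.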